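`[CH2:4]1[CH2:2][N:6]([CH2:5][CH2:3][N:1]1c1nc(OC)cc(OC)n1)S(=O)(N(C)C)=O`

The molecule contains a pyrimidine ring and a piperazine ring, joined by one single bond from N1 of the piperazine to the pyrimidine carbon lying between the two ring nitrogens of the aromatic ring. Methoxy groups sit on the pyrimidine carbons on either side of its ring CH, and N6, across the piperazine from N1, carries a sulfonyl group that also bears a dimethylamino group. `[CH2:4]1[CH2:2][N:6]([CH2:5][CH2:3][N:1]1c1nc(OC)cc(OC)n1)S(=O)(N(C)C)=O` The moving part is the saturated ring alone, while both substituents ride on its nitrogens. No bond forms or breaks: this is a piperazine ring leaving its chair. The atoms to follow run C3-C5-N6-C2-C4-N1, and the last of these closes the ring by its bond to C3. The energies and coordinates were obtained with OrbMol v2, which is a neural network potential.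

The forecaster began from cyclohexane and its familiar passage from chair to twist-boat, then read the differences off the drawing. It took N1 as almost planar, with its lone pair drawn into the electron-poor pyrimidine, and N6 as shallowly pyramidal, with the sulfonyl group equatorial in the chair. Swapping ring carbons for nitrogens removed hydrogen eclipsing at those positions, and flattened nitrogens made small torsional demands, so it judged that both the barrier and the endpoint should drop a little. Against this it counted the cost of partly disturbing the overlap between N1 and the pyrimidine, and of moving the sulfonyl group out of its clean equatorial place. It then reasoned that the twist-boat could keep N1 near planar at a site of little puckering, and might ease the strain between the hydrogens on C3 and C4 and the pyrimidine nitrogens. On balance it settled on a barrier and an endpoint a little under the cyclohexane values, with the twist-boat a true but shallow minimum.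

What did the calculation find for the ring? The two minima are a chair and a twist-boat. The potential imitates ωB97M-V in def2-TZVPD. The geometry of the path comes first. In the chair the total pucker of the ring is 0.57 Å, at the top 0.55 Å, in the twist-boat 0.76 Å. The total of the bond angles around N1 moves from about 350° through 346° at the top to about 350°. The total of the bond angles around N6 goes from about 345° in the chair to 359° at the top and to about 355° in the twist-boat. The energies follow. Gas-phase electronic energy is meant, measured from the starting form, unless noted. The chair faces a climb of 5.4 kcal/mol in electronic energy to the saddle point and a barrier of 7.1 kcal/mol in free energy at 298 K, low modes after Grimme. The path was followed from one starting conformer. The second minimum sits 1.7 kcal/mol above the first in electronic energy. The twist-boat holds a barrier of 3.7 kcal/mol in electronic energy for the way back. The free energy of the step at 298 K comes to 3.0 kcal/mol. The step ends before the opposite chair, which was not computed.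

How did the forecast fare against these numbers? On the barrier in electronic energy the forecaster gave 9.5 kcal/mol, which is 4.1 kcal/mol too high. The guess for the end minus the start in electronic energy, 4.8 kcal/mol, proved 3.1 kcal/mol too high.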